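I start with the bonds in `N#CC[C:3](CC#N)=[S+:7][O-:2].C[C:8]#[C:4]c1ncco1>>C[C:8]1=[C:4](c2ncco2)[O:2][S:7][C:3]1(CC#N)CC#N`. Two bonds have to be made: C3-C8 and O2-C4. Nothing has to break outright. C3-S7 drops to a single bond. C8-C4 drops to a double bond. Now the atoms around them. C3 carries two cyanomethyl groups. C4 carries the oxazole ring and C8 a methyl group. In the left-hand reactant, S7 bears the formal plus charge and O2 the formal minus charge. In the product, neither atom bears a formal charge. O2 is bonded to S7 and C4, and S7 is bonded to O2 and C3. I count the new ring of the product: C3, C8, C4, O2, S7, so it has five members. That settles the connectivity.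

The step drawn here, read from left to right, is a 1,3-dipolar cycloaddition of a sulfine (a thiocarbonyl oxide) to an alkyne.

At the saddle point, the reacting atoms form a ring of five atoms. I take that saddle point and the minima on both sides as optimised at B3LYP-D3(BJ)/def2-SVP. Every other level is a single point on those structures. Two things are open. How high is the barrier? How far does the number differ from level to level? I need one convention before any energy: the level is B3LYP-D3(BJ)/def2-SVP in the gas phase and the energies are given in electronic energy, unless something else is named; a barrier is counted from the complex of the two partners. I begin at the level of the geometry. Here the calculation finds a barrier in electronic energy above the complex of the two partners at B3LYP-D3(BJ)/def2-SVP in the gas phase that comes to 26.2 kcal/mol. For the whole step, I write down a reaction energy of -48.4 kcal/mol in electronic energy between the minima at the two ends of the path at B3LYP-D3(BJ)/def2-SVP in the gas phase.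

Now the basis set changes and the functional stays, and the level is B3LYP-D3(BJ)/def2-TZVP. This single point yields a barrier in electronic energy above the complex of the two partners at B3LYP-D3(BJ)/def2-TZVP//B3LYP-D3(BJ)/def2-SVP in the gas phase that comes to 29.5 kcal/mol. For the whole step, it yields a reaction energy of -34.0 kcal/mol in electronic energy between the minima at the two ends of the path at B3LYP-D3(BJ)/def2-TZVP//B3LYP-D3(BJ)/def2-SVP in the gas phase. How far is that barrier from the one I started with? Set against B3LYP-D3(BJ)/def2-SVP, B3LYP-D3(BJ)/def2-TZVP//B3LYP-D3(BJ)/def2-SVP raises the barrier, counted from the complex of the two partners, by 3.3 kcal/mol, both in electronic energy in the gas phase.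

Now the functional changes and the basis set stays, and the level is PBE0-D3(BJ)/def2-TZVP. What does the barrier come to here? I get a barrier in electronic energy above the complex of the two partners at PBE0-D3(BJ)/def2-TZVP//B3LYP-D3(BJ)/def2-SVP in the gas phase that comes to 28.2 kcal/mol. For the whole step, I note a reaction energy of -43.4 kcal/mol in electronic energy between the minima at the two ends of the path at PBE0-D3(BJ)/def2-TZVP//B3LYP-D3(BJ)/def2-SVP in the gas phase. How far is this barrier from the one at the level of the geometry? Set against B3LYP-D3(BJ)/def2-SVP, PBE0-D3(BJ)/def2-TZVP//B3LYP-D3(BJ)/def2-SVP raises the barrier, counted from the complex of the two partners, by 2.0 kcal/mol, both in electronic energy in the gas phase.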